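`[Ni:1]([CH2:3][CH2:6]c1cc2NC(/C(C(=O)c2cc1)=N\Nc1cc(C)ccc1)=O)([Br:4])<-[C:5]1N(c2c(cc(cc2C)C)C)CCN1c1c(cc(C)cc1C)C`

A: The organic partner is an alkyl chain on nickel: C3 is bonded to Ni1, and C6, the next carbon along, carries H6 and an aryl group. That aryl group is a benzene ring fused to a lactam ring. The lactam ring holds a ketone and, between the ketone and the lactam carbonyl, a hydrazone carbon. The hydrazone arm ends in a methylphenyl ring.

B: Here is the whole step: `[Ni:1]([CH2:3][CH2:6]c1cc2NC(/C(C(=O)c2cc1)=N\Nc1cc(C)ccc1)=O)([Br:4])<-[C:5]1N(c2c(cc(cc2C)C)C)CCN1c1c(cc(C)cc1C)C>>[NiH:1]<-1([Br:4])(<-[CH2:3]=[CH:6]1c1ccc2c(c1)NC(=O)/C(C2=O)=N\Nc1cccc(c1)C)<-[C:5]1N(CCN1c1c(cc(cc1C)C)C)c1c(cc(C)cc1C)C`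

A: The change drawn is a beta-hydride elimination at nickel.

B: What else sits on the metal?

A: The ligands of Ni1 at the start include a dimesityl imidazolidinylidene carbene and bromide. The carbene carbon is C5, which sits between the ring nitrogens, and the bromide is Br4.

B: Both geometries and energies were produced by OrbMol v2, which is a neural network potential.

A: Which atoms take part in the change? The fused rings and the hydrazone arm look the same at both ends of the drawing.

B: In the drawing Ni1-H6 forms, and C6-H6 breaks; C6 joins Ni1 as part of the bound alkene.

A: Does the drawing hide any contact at the start?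

B: The drawing omits it, but at the start H6 and C6 are already held by Ni1, an agostic contact.

A: Which spin state applies?

B: The complex was taken as a singlet throughout.

A: How are the ligands arranged around Ni1?

B: At the start C3 stands across Ni1 from C5, at the end the former H6 from Br4, and no rearranged form was calculated.

A: Now the shape. Where is the migrating hydrogen?

B: At the start C6-H6 measures 1.22 Å. At the start Ni1-H6 is 1.62 Å, at the saddle point 1.44 Å, at the end 1.44 Å.

A: What about the C6-H6 bond at the saddle point?

B: The saddle-point length of C6-H6 is left out, as the method fixes it less well.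

A: And the chain carbons?

B: Ni1-C6 is 2.11 Å at the start. Ni1-C3 runs from 1.88 Å at the start to 2.00 Å in the transition structure. C3-C6 is 1.48 Å at the start, 1.40 Å in the transition state and 1.36 Å at the end.

A: How do the carbene and the bromide respond?

B: Ni1-C5 goes from 1.95 Å through 1.90 Å in the transition state to 1.85 Å. At the transition state Ni1-Br4 measures 2.36 Å; it is 2.30 Å at the start and 2.40 Å at the end. At the saddle point the angle C3-Ni1-Br4 comes to 93°; it is 96° at the start and 89° at the end.

A: On to the energies, then.

B: OrbMol v2 approximates ωB97M-V/def2-TZVPD; a small network taught at this level on like steps corrected the electronic energies.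

A: Which energy scale do we read?

B: Gas-phase electronic energy is meant, counted from the starting minimum. This step carries a 3.2 kcal/mol barrier. The barrier is that of a single starting conformer.

A: How do the two ends compare?

B: End minus start comes to 0.8 kcal/mol, and the two count as level.

A: How firm are these energies?

B: In one direction, forward or back, the barrier is near the error of the method. Zero-point energy is not part of the electronic energies, and a hydrogen moves in this step.

A: And what does the step cover?

B: This is a single step of the cycle, from a complex taken as formed.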